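`CC[C:8]1=[C:5](Cl)[CH2:2][C:3](=[O:9])[CH2:1]1`

A chlorine atom sits on C5 and an ethyl group on C8, the two carbons of the ring double bond in the ketone `CC[C:8]1=[C:5](Cl)[CH2:2][C:3](=[O:9])[CH2:1]1`. Neither C5 nor C8 carries a hydrogen. C2 and C1 are methylene groups, each with two hydrogens; C2 stands next to the chlorine-bearing C5, and C1 next to the ethyl-bearing C8. Between these two methylene groups lies C3, the carbonyl carbon, with O9 as its only substituent.

What does the step make of this skeleton? The reaction as drawn is `CC[C:8]1=[C:5](Cl)[CH2:2][C:3](=[O:9])[CH2:1]1>>CC[C:8]([C:5](Cl)=[CH2:2])=[CH2:1].[C-:3]#[O+:9]`. As drawn, from left to right, this step is a cheletropic loss of carbon monoxide from a cyclic ketone to a diene.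

Which ring is opened? Counting round the ketone gives C8, C5, C2, C3 and C1, a ring of five atoms that holds one carbon-carbon double bond and one carbonyl group.

Which bonds are lost? C2-C3 breaks, and C1-C3 breaks. These are the two ring bonds on either side of the carbonyl carbon, and each joins it to a methylene group. The drawing shows no new bond between atoms that were unbonded in the ketone.

Which bonds change their order? C2-C5 rises to a double bond. C8-C1 rises to a double bond. C5-C8 drops to a single bond. C3-O9 rises to a triple bond.

What leaves, and what stays? C3 departs with O9 as carbon monoxide, `[C-:3]#[O+:9]`, with the formal negative charge on C3 and the formal positive charge on O9. The remaining four carbons form the chain C2, C5, C8, C1 of the diene `[CH2:2]=[C:5](Cl)[C:8](=[CH2:1])CC`, with C2 and C1 as its methylene ends. The chlorine atom is still on C5 and the ethyl group is still on C8, and the bonds to these two groups are absent from the list of bonds that change.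

How far along its path does the saddle point of this step lie?

How far a bond has come means the share that it has made of its change in Wiberg bond order between the path's two ends; energies are electronic, at B3LYP-D3(BJ)/def2-SVP, in the gas phase, counted from the minimum at the reactant end of the path. 55.3 kcal/mol is the barrier, +30.1 kcal/mol the reaction energy. The saddle point has C2-C3 at 2.12 Å (bond order 0.41) and C1-C3 at 2.12 Å (bond order 0.41). The 333 steps of its class, computed alike, have a median of 58% for how far the two breaking bonds have come at the saddle point, and eight of ten lie between 56% and 60%; here it is 58% on the mean: this step lies inside that span. Halved at the median of their reaction energies, +28.4 kcal/mol, these steps show a median of 57% at the saddle points of the less uphill half and of 58% in the other half: within a point of each other: in this class the two halves do not part; this step is of the more uphill half. Three classes, computed alike and ordered by their median reaction energies, each with that median and, behind it, the median of how far the bonds have come at its saddle points: 405 steps of the kind a 1,3-dipolar cycloaddition of a sulfine (a thiocarbonyl oxide) to an alkyne: -57.5 kcal/mol, 30%; 174 steps of the kind a 6 pi electrocyclic ring closure: -22.7 kcal/mol, 40%; this step's own class, 333 steps: +28.4 kcal/mol, 58%. Within 2 points of the median of this step's class: there lie eight of ten or more of its steps, and so much a next step of the class has to allow for. With the geometries unchanged, a better level, ωB97M-V/def2-TZVP, gives this step a reaction energy of +25.6 kcal/mol. At ωB97M-V/def2-TZVP the median reaction energy for this step's class would be about +24 kcal/mol in place of +28.4 kcal/mol. At ωB97M-V/def2-TZVP the median reaction energy for the 1,3-dipolar cycloaddition of a sulfine to an alkyne would be about -50 kcal/mol in place of -57.5 kcal/mol.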